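`CC(C)(C)[C@@H:3]1[CH:1]=[CH:4][CH2:7][S@:2](=O)[O:5]1`

Start with the ring as drawn. C3 carries the tert-butyl group and is bonded to the ring oxygen O5 and to C1. C1 is double-bonded to C4, and C7 is a methylene group between C4 and the sulfur S2. S2 closes the six-membered ring through O5 and also carries a second oxygen, doubly bonded.

The step as drawn is `CC(C)(C)[C@@H:3]1[CH:1]=[CH:4][CH2:7][S@:2](=O)[O:5]1>>CC(C)(C)/[CH:3]=[CH:1]/[CH:4]=[CH2:7].O=[S:2]=[O:5]`.

As drawn, from left to right, this step is a retro-hetero-Diels-Alder loss of sulfur dioxide from a sultine to a diene.

C3-O5 breaks and C7-S2 breaks, while C7-C4 rises to a double bond, C1-C3 rises to a double bond, O5-S2 rises to a double bond and C4-C1 drops to a single bond.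

From these structures one would expect both breaking bonds to be weak ones. The forecaster reasoned that the conjugation of the new diene should help as they stretch. It expected a lower barrier than an all-carbon ring would have. The tert-butyl group on C3 was thought to help the ring open and to stabilise the diene. For the overall balance, the forecaster reasoned that two lost sigma bonds would be set against a new pi bond, conjugation and the strong sulfur-oxygen bonds of sulfur dioxide. It concluded that the reaction should cost energy.

Throughout, the level is ωB97M-V/def2-TZVP//B3LYP-D3(BJ)/def2-SVP in the gas phase and the energies are given in electronic energy, unless something else is named; a barrier is counted from the reactant at its lowest located minimum.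

The calculation finds a barrier in electronic energy above the reactant at its lowest located minimum at ωB97M-V/def2-TZVP//B3LYP-D3(BJ)/def2-SVP in the gas phase that comes to 21.2 kcal/mol.

The blind forecast of 17.0 kcal/mol for the barrier in electronic energy above the reactant at its lowest located minimum at ωB97M-V/def2-TZVP//B3LYP-D3(BJ)/def2-SVP in the gas phase came out 4.2 kcal/mol too low.

Next in line comes a barrier in electronic energy with zero-point energy above the reactant at its lowest located minimum at ωB97M-V/def2-TZVP//B3LYP-D3(BJ)/def2-SVP in the gas phase that comes to 19.5 kcal/mol. A chemist thinking in heat content can read off a barrier in enthalpy above the reactant at its lowest located minimum at ωB97M-V/def2-TZVP//B3LYP-D3(BJ)/def2-SVP in the gas phase that comes to 19.7 kcal/mol. The step then shows a barrier in free energy (harmonic, 1 atm) above the reactant at its lowest located minimum at ωB97M-V/def2-TZVP//B3LYP-D3(BJ)/def2-SVP in the gas phase that comes to 19.2 kcal/mol. Handling the soft vibrations differently gives a barrier in free energy (low modes after Grimme, 1 atm) above the reactant at its lowest located minimum at ωB97M-V/def2-TZVP//B3LYP-D3(BJ)/def2-SVP in the gas phase that comes to 19.2 kcal/mol.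

A standard state says at what pressure or concentration each species is taken to stand when its free energy is counted. Switching that convention brings a barrier in free energy (harmonic, 1 M) above the reactant at its lowest located minimum at ωB97M-V/def2-TZVP//B3LYP-D3(BJ)/def2-SVP in the gas phase that comes to 19.2 kcal/mol. With both changes in place, the sultine faces a barrier in free energy (low modes after Grimme, 1 M) above the reactant at its lowest located minimum at ωB97M-V/def2-TZVP//B3LYP-D3(BJ)/def2-SVP in the gas phase that comes to 19.2 kcal/mol.

The count can also start elsewhere, and the path's own end point gives a barrier in electronic energy above the minimum at the reactant end of the path at ωB97M-V/def2-TZVP//B3LYP-D3(BJ)/def2-SVP in the gas phase that comes to 21.2 kcal/mol.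

Now to where the step leads. The step shows a reaction energy of 5.0 kcal/mol in electronic energy between the minima at the two ends of the path at ωB97M-V/def2-TZVP//B3LYP-D3(BJ)/def2-SVP in the gas phase. The path also carries a reaction energy of 7.6 kcal/mol in electronic energy between the minima at the two ends of the path at B3LYP-D3(BJ)/def2-SVP in the gas phase. The products come with a reaction energy of 8.3 kcal/mol in electronic energy between the separate, relaxed molecules of the two sides at ωB97M-V/def2-TZVP//B3LYP-D3(BJ)/def2-SVP in the gas phase.

The blind forecast of 6.0 kcal/mol for the reaction energy in electronic energy between the separate, relaxed molecules of the two sides at ωB97M-V/def2-TZVP//B3LYP-D3(BJ)/def2-SVP in the gas phase came out 2.3 kcal/mol too low.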